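Start with what you can read off the drawing: `Cl[C:7]#[N+:2][N-:5]c1ccccc1.Fc1ccc([C:8]#[CH:4])cc1>>Fc1ccc(-[c:8]2[c:7](Cl)[n:2][n:5](-c3ccccc3)[cH:4]2)cc1`. Chlorine sits on C7, and a phenyl ring sits on N5. Between them stands N2 with the formal plus charge, while N5 carries the formal minus. On the other partner a para-fluorophenyl ring sits on C8, and C4 carries a hydrogen. Which bonds must form? Two do, C7-C8 and N5-C4. The product holds a new ring of five atoms. As drawn, from left to right, this step is a 1,3-dipolar cycloaddition of a nitrile imine to an alkyne.

What would you expect from these structures alone? The forecaster reasoned that chlorine on C7 would lower the frontier orbitals of the nitrile imine. It reasoned that the phenyl on N5 would slightly temper the nucleophilicity there. The forecaster judged the alkyne to be an ordinary aryl acetylene. It expected this alkyne to need more activation than an electron-poor one. And the energy of the whole step? The forecaster argued that two pi bonds traded for two sigma bonds should release energy, and that the new ring should add to it.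

Now for the climb itself. The setting, unless another is named: electronic energy, ωB97M-V/def2-TZVP//B3LYP-D3(BJ)/def2-SVP, the gas phase, with a barrier measured from the separated molecules. The calculation gives a barrier of 5.7 kcal/mol at ωB97M-V/def2-TZVP//B3LYP-D3(BJ)/def2-SVP in the gas phase, in electronic energy, above the separated molecules. The blind forecast of 12.0 kcal/mol for the barrier in electronic energy above the separated molecules at ωB97M-V/def2-TZVP//B3LYP-D3(BJ)/def2-SVP in the gas phase came out 6.3 kcal/mol too high.

Is that the only number you can quote for this saddle point? Go through the kinds of energy one at a time. With zero-point energy you have a barrier of 6.0 kcal/mol at ωB97M-V/def2-TZVP//B3LYP-D3(BJ)/def2-SVP in the gas phase, in electronic energy with zero-point energy, above the separated molecules. Enthalpy stands at a barrier of 6.0 kcal/mol at ωB97M-V/def2-TZVP//B3LYP-D3(BJ)/def2-SVP in the gas phase, in enthalpy, above the separated molecules. Free energy brings a barrier of 17.5 kcal/mol at ωB97M-V/def2-TZVP//B3LYP-D3(BJ)/def2-SVP in the gas phase, in free energy (harmonic, 1 atm), above the separated molecules. The treatment of low modes gives a barrier of 19.4 kcal/mol at ωB97M-V/def2-TZVP//B3LYP-D3(BJ)/def2-SVP in the gas phase, in free energy (low modes after Grimme, 1 atm), above the separated molecules. The standard state of a free energy for dissolved molecules is the reference concentration at which each species is counted, unit molarity. On that footing you arrive at a barrier of 17.5 kcal/mol at ωB97M-V/def2-TZVP//B3LYP-D3(BJ)/def2-SVP in the gas phase, in free energy (low modes after Grimme, 1 M), above the separated molecules.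

Where does the count begin? From a second starting point you get a barrier of 9.0 kcal/mol at ωB97M-V/def2-TZVP//B3LYP-D3(BJ)/def2-SVP in the gas phase, in electronic energy, above the complex of the two partners. The free-energy counterpart is a barrier of 10.4 kcal/mol at ωB97M-V/def2-TZVP//B3LYP-D3(BJ)/def2-SVP in the gas phase, in free energy (low modes after Grimme, 1 M), above the complex of the two partners.

And where does the step lead? The path has a reaction energy of -112.4 kcal/mol at ωB97M-V/def2-TZVP//B3LYP-D3(BJ)/def2-SVP in the gas phase, in electronic energy, between the minima at the two ends of the path. The two sides have a reaction energy of -115.8 kcal/mol at ωB97M-V/def2-TZVP//B3LYP-D3(BJ)/def2-SVP in the gas phase, in electronic energy, between the separate, relaxed molecules of the two sides. The blind forecast of -66.0 kcal/mol for the reaction energy in electronic energy between the separate, relaxed molecules of the two sides at ωB97M-V/def2-TZVP//B3LYP-D3(BJ)/def2-SVP in the gas phase came out 49.8 kcal/mol too high.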